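Look at what sits on the reacting atoms in this reaction: `C[C:8](C)=[N+:5]=[N-:1].Fc1cccc(C[C:9]#[CH:7])c1>>C[C:8]1(C)[N:5]=[N:1][CH:7]=[C:9]1Cc1cccc(F)c1`. On the left, C8 carries two methyl groups and is joined to N5, and N1 is the end of the diazo group. In the alkyne, C7 carries only its hydrogen, while C9 carries a methylene group that leads to a fluorinated benzene ring. Which bonds must change? C8-C9 forms, N1-C7 forms, C8-N5 drops to a single bond, and C7-C9 drops to a double bond. The product is a ring of five atoms with one nitrogen-nitrogen double bond and one carbon-carbon double bond.

As drawn, from left to right, this step is a 1,3-dipolar cycloaddition of a diazo compound to an alkyne.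

What would you guess from the drawings alone? The forecaster reasoned that the alkyne was essentially unactivated, so orbital overlap would set the barrier. The forecaster argued that the two substituted centres, C8 and C9, had to meet. The forecaster expected that meeting to push the barrier up. For the reaction energy, the forecaster reasoned that two pi bonds were traded for two new sigma bonds. It reasoned that the dipole lost its zwitterionic character. A strongly negative reaction energy was expected from this trade.

Now, how high is the climb? Before any energy, you need to know what kind of energy you are reading. Unless the sentence names something else, read every energy as electronic energy at ωB97M-V/def2-TZVP on geometries from B3LYP-D3(BJ)/def2-SVP in the gas phase and every barrier as measured from the complex of the two partners. On that footing the calculation gives a 19.2 kcal/mol barrier in electronic energy above the complex of the two partners at ωB97M-V/def2-TZVP//B3LYP-D3(BJ)/def2-SVP in the gas phase. The blind forecast of 20.0 kcal/mol for the barrier in electronic energy above the complex of the two partners at ωB97M-V/def2-TZVP//B3LYP-D3(BJ)/def2-SVP in the gas phase lies 0.8 kcal/mol over the calculated value and counts as a hit.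

What happens if you keep the structures and change the method? One set of structures, the saddle point and the minima on both sides as optimised at B3LYP-D3(BJ)/def2-SVP, gives a barrier in electronic energy above the complex of the two partners in the gas phase of 18.0 kcal/mol at B3LYP-D3(BJ)/def2-SVP, 16.7 kcal/mol at PBE0-D3(BJ)/def2-TZVP, 19.7 kcal/mol at ωB97X-D/6-311+G(d,p), 20.3 kcal/mol at ωB97X-D/def2-SVP and 19.2 kcal/mol at ωB97M-V/def2-TZVP. Take the shifts one at a time. To begin with, going from B3LYP-D3(BJ)/def2-SVP to PBE0-D3(BJ)/def2-TZVP//B3LYP-D3(BJ)/def2-SVP, in electronic energy in the gas phase, lowers the barrier, counted from the complex of the two partners, by 1.3 kcal/mol. Next, going from B3LYP-D3(BJ)/def2-SVP to ωB97X-D/6-311+G(d,p)//B3LYP-D3(BJ)/def2-SVP, in electronic energy in the gas phase, raises the barrier, counted from the complex of the two partners, by 1.7 kcal/mol. Finally, going from B3LYP-D3(BJ)/def2-SVP to ωB97X-D/def2-SVP//B3LYP-D3(BJ)/def2-SVP, in electronic energy in the gas phase, raises the barrier, counted from the complex of the two partners, by 2.3 kcal/mol.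

And the surrounding medium? Take acetonitrile: the barrier, counted from the complex of the two partners, moves by 0.5 kcal/mol on the way from the gas phase into a conductor-like polarizable continuum model of acetonitrile, at B3LYP-D3(BJ)/def2-SVP, in electronic energy: the two values count as about the same. Still with that solvent, the barrier, counted from the complex of the two partners, moves by 0.8 kcal/mol on the way from the gas phase into the SMD (solvation model based on density) continuum model of acetonitrile, at B3LYP-D3(BJ)/def2-SVP, in electronic energy: the two values count as about the same. Turn to toluene: the barrier, counted from the complex of the two partners, moves by 0.3 kcal/mol on the way from the gas phase into a conductor-like polarizable continuum model of toluene, at B3LYP-D3(BJ)/def2-SVP, in electronic energy: the two values count as about the same. Staying with toluene, the barrier, counted from the complex of the two partners, moves by 0.6 kcal/mol on the way from the gas phase into the SMD (solvation model based on density) continuum model of toluene, at B3LYP-D3(BJ)/def2-SVP, in electronic energy: the two values count as about the same.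

Where does the step lead? The step ends with a -49.2 kcal/mol reaction energy in electronic energy between the minima at the two ends of the path at B3LYP-D3(BJ)/def2-SVP in the gas phase. It also has a -54.4 kcal/mol reaction energy in electronic energy between the minima at the two ends of the path at ωB97M-V/def2-TZVP//B3LYP-D3(BJ)/def2-SVP in the gas phase. The blind forecast of -45.0 kcal/mol for the reaction energy in electronic energy between the minima at the two ends of the path at ωB97M-V/def2-TZVP//B3LYP-D3(BJ)/def2-SVP in the gas phase lies 9.4 kcal/mol over the calculated value.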